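Two bonds have to be made in `c1ccc([C:3]#[N+:7][S-:4])cc1.CS/[CH:1]=[CH:2]/C>>CS[C@@H:1]1[C:3](c2ccccc2)=[N:7][S:4][C@H:2]1C`: C3-C1 and S4-C2. Let us read the board slowly. On the left, C3 carries the phenyl ring and is drawn triple to N7, which bears the positive charge, and S4 on N7 bears the negative one. C1 and C2 are the alkene carbons, C1 with the methylthio group and C2 with the methyl group. On the right, C1-C2 drops to a single bond, C3-N7 is drawn double, and C1, C3, N7, S4 and C2 make up a five-membered ring.

The step drawn here, read from left to right, is a 1,3-dipolar cycloaddition of a nitrile sulfide to an alkene.

We have one saddle point and the minima on both sides, all optimised at B3LYP-D3(BJ)/def2-SVP, and every other level we take up is a single point on those geometries. How high is the barrier at each level, and what is the reaction energy? Energies are given in electronic energy at B3LYP-D3(BJ)/def2-SVP in the gas phase and a barrier is counted from the separated molecules, unless something else is named.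

At the geometry's own level, we find a barrier of 5.2 kcal/mol above the separated molecules, in electronic energy at B3LYP-D3(BJ)/def2-SVP in the gas phase. The whole step carries a -44.5 kcal/mol reaction energy between the separate, relaxed molecules of the two sides, in electronic energy at B3LYP-D3(BJ)/def2-SVP in the gas phase.

Beside that, the calculation has a barrier of 17.9 kcal/mol above the separated molecules, in electronic energy at B3LYP/def2-SVP//B3LYP-D3(BJ)/def2-SVP in the gas phase. For the whole step we write down a -31.9 kcal/mol reaction energy between the separate, relaxed molecules of the two sides, in electronic energy at B3LYP/def2-SVP//B3LYP-D3(BJ)/def2-SVP in the gas phase. At B3LYP-D3(BJ)/def2-SVP, in electronic energy, the D3(BJ) dispersion term lowers the barrier, counted from the separated molecules, by 12.7 kcal/mol.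

Next we change the basis set. On the same geometries we write a barrier of 9.1 kcal/mol above the separated molecules, in electronic energy at B3LYP-D3(BJ)/def2-TZVP//B3LYP-D3(BJ)/def2-SVP in the gas phase. Beside it stands a -39.7 kcal/mol reaction energy between the separate, relaxed molecules of the two sides, in electronic energy at B3LYP-D3(BJ)/def2-TZVP//B3LYP-D3(BJ)/def2-SVP in the gas phase. With B3LYP-D3(BJ)/def2-SVP as the reference, B3LYP-D3(BJ)/def2-TZVP//B3LYP-D3(BJ)/def2-SVP gives a barrier, counted from the separated molecules, that is 3.9 kcal/mol higher, in electronic energy in the gas phase.

We keep that basis set and change the functional. One choice yields a barrier of 8.4 kcal/mol above the separated molecules, in electronic energy at PBE0-D3(BJ)/def2-TZVP//B3LYP-D3(BJ)/def2-SVP in the gas phase. Its entry for the whole step is a -49.8 kcal/mol reaction energy between the separate, relaxed molecules of the two sides, in electronic energy at PBE0-D3(BJ)/def2-TZVP//B3LYP-D3(BJ)/def2-SVP in the gas phase. With B3LYP-D3(BJ)/def2-SVP as the reference, PBE0-D3(BJ)/def2-TZVP//B3LYP-D3(BJ)/def2-SVP gives a barrier, counted from the separated molecules, that is 3.2 kcal/mol higher, in electronic energy in the gas phase.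

A further functional on that basis set brings a barrier of 13.7 kcal/mol above the separated molecules, in electronic energy at ωB97X-D/def2-TZVP//B3LYP-D3(BJ)/def2-SVP in the gas phase. With it goes a -46.0 kcal/mol reaction energy between the separate, relaxed molecules of the two sides, in electronic energy at ωB97X-D/def2-TZVP//B3LYP-D3(BJ)/def2-SVP in the gas phase. With B3LYP-D3(BJ)/def2-SVP as the reference, ωB97X-D/def2-TZVP//B3LYP-D3(BJ)/def2-SVP gives a barrier, counted from the separated molecules, that is 8.5 kcal/mol higher, in electronic energy in the gas phase.

Our remaining level differs in functional and basis set alike. There the board reads a barrier of 10.3 kcal/mol above the separated molecules, in electronic energy at M06-2X/6-31G(d)//B3LYP-D3(BJ)/def2-SVP in the gas phase. We add a -48.2 kcal/mol reaction energy between the separate, relaxed molecules of the two sides, in electronic energy at M06-2X/6-31G(d)//B3LYP-D3(BJ)/def2-SVP in the gas phase. With B3LYP-D3(BJ)/def2-SVP as the reference, M06-2X/6-31G(d)//B3LYP-D3(BJ)/def2-SVP gives a barrier, counted from the separated molecules, that is 5.1 kcal/mol higher, in electronic energy in the gas phase.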